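`COc1ccc([C:4](=[CH2:1])/[CH:6]=[CH:3]\[CH3:2])cc1`

A: Start with the bonds. H2-C2 breaks and H2-C1 forms: one hydrogen leaves the methyl end C2 and arrives at the methylene end C1. The starting diene is `COc1ccc([C:4](=[CH2:1])/[CH:6]=[CH:3]\[CH3:2])cc1`.

B: And the carbon chain between the two ends?

A: Read it from C1 to C2: C1, C4, C6, C3, C2. C4-C1 drops to a single bond and C6-C4 rises to a double bond. C3-C6 drops to a single bond and C2-C3 rises to a double bond. The product is `COc1ccc(/[C:4]([CH3:1])=[CH:6]/[CH:3]=[CH2:2])cc1`.

B: So C1 becomes a methyl group and C2 a terminal methylene. The methoxyphenyl ring stays on C4 on both sides, untouched as drawn. What was optimised, and where?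

A: The saddle point and the minima on both sides were located at B3LYP-D3(BJ)/def2-SVP in the gas phase. Every other level is a single point on those structures.

B: Then fix the convention before we ask for heights.

A: Throughout, energies are given in electronic energy at B3LYP-D3(BJ)/def2-SVP in the gas phase, unless something else is named, and a barrier is counted from the reactant at its lowest located minimum.

B: How high is the saddle point at the geometry's own level, and where does the product lie?

A: The hydrogen transfer has a barrier in electronic energy above the reactant at its lowest located minimum at B3LYP-D3(BJ)/def2-SVP in the gas phase that comes to 32.2 kcal/mol. For the two dienes the calculation finds a reaction energy of -3.3 kcal/mol in electronic energy between the separate, relaxed molecules of the two sides at B3LYP-D3(BJ)/def2-SVP in the gas phase.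

B: Keep the name of the method and change the basis set. What comes out?

A: The step then shows a barrier in electronic energy above the reactant at its lowest located minimum at B3LYP-D3(BJ)/def2-TZVP//B3LYP-D3(BJ)/def2-SVP in the gas phase that comes to 33.6 kcal/mol. Set against the starting value, going from B3LYP-D3(BJ)/def2-SVP to B3LYP-D3(BJ)/def2-TZVP//B3LYP-D3(BJ)/def2-SVP, in electronic energy in the gas phase, raises the barrier, counted from the reactant at its lowest located minimum, by 1.4 kcal/mol. The two sides are separated by a reaction energy of -3.2 kcal/mol in electronic energy between the separate, relaxed molecules of the two sides at B3LYP-D3(BJ)/def2-TZVP//B3LYP-D3(BJ)/def2-SVP in the gas phase.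

B: Now back to the first basis set, with the next method in line.

A: That single point yields a barrier in electronic energy above the reactant at its lowest located minimum at PBE0-D3(BJ)/def2-SVP//B3LYP-D3(BJ)/def2-SVP in the gas phase that comes to 30.4 kcal/mol. As for the shift, going from B3LYP-D3(BJ)/def2-SVP to PBE0-D3(BJ)/def2-SVP//B3LYP-D3(BJ)/def2-SVP, in electronic energy in the gas phase, lowers the barrier, counted from the reactant at its lowest located minimum, by 1.8 kcal/mol. The product side comes with a reaction energy of -3.2 kcal/mol in electronic energy between the separate, relaxed molecules of the two sides at PBE0-D3(BJ)/def2-SVP//B3LYP-D3(BJ)/def2-SVP in the gas phase.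

B: One level is left, and it differs from the geometry's own in both respects. What does it say of the same saddle point?

A: Here the transfer of H2 carries a barrier in electronic energy above the reactant at its lowest located minimum at ωB97X-D/6-311+G(d,p)//B3LYP-D3(BJ)/def2-SVP in the gas phase that comes to 36.1 kcal/mol. The isomerisation has a reaction energy of -1.7 kcal/mol in electronic energy between the separate, relaxed molecules of the two sides at ωB97X-D/6-311+G(d,p)//B3LYP-D3(BJ)/def2-SVP in the gas phase.

B: And the shift against the level of the geometry?

A: For this last comparison, going from B3LYP-D3(BJ)/def2-SVP to ωB97X-D/6-311+G(d,p)//B3LYP-D3(BJ)/def2-SVP, in electronic energy in the gas phase, raises the barrier, counted from the reactant at its lowest located minimum, by 3.9 kcal/mol.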